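How do I read the step `F[C@H:8]1[CH2:5][CH:9]=[N:6]1>>F/[CH:8]=[N:6]\[CH:9]=[CH2:5]`, and how high is its barrier?

Start with the bonds. C5-C8 breaks, and it is the only bond that breaks; no bond forms between atoms that were unconnected in the reactant. C5-C9 rises to a double bond. N6-C8 rises to a double bond. C9-N6 drops to a single bond.

Now look at where these bonds stand. The reactant, `F[C@H:8]1[CH2:5][CH:9]=[N:6]1`, is a four-membered ring: C8 is joined to C5, C5 to C9, C9 to N6, and N6 back to C8. Its one double bond is the ring bond C9-N6. C8 has four different neighbours, namely fluorine, hydrogen, C5 and N6, and it is the stereocentre of the reactant. C5 is a methylene group with two hydrogens, C9 carries one hydrogen, and N6 carries none.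

Cut the ring at C5-C8 and the same atoms form an open chain. That chain is the product, `[CH2:5]=[CH:9]/[N:6]=[CH:8]\F`: its atoms run C8, N6, C9, C5, with the double bonds N6-C8 and C5-C9 on either side of the single bond C9-N6. The fluorine stays on C8, and every hydrogen stays on its carbon. C5 is still a methylene group, now at the end of the chain. Nothing enters and nothing leaves, so reactant and product are isomers. C8 has three neighbours in the product, fluorine, hydrogen and N6, and it is no stereocentre there.

All four bond changes belong to this one step, and the question is what its saddle point costs.

Energies are electronic, at B3LYP-D3(BJ)/def2-SVP; the barrier is counted from the minimum at the reactant end of the path; each number in a solvent rests on single points at the gas-phase geometries and is set against the gas phase; 0.5 kcal/mol or less counts as about the same.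

For this opening of the ring, the calculation finds a barrier of 40.6 kcal/mol in the gas phase.

Acetonitrile raises the barrier by 1.3 kcal/mol in the conductor-like model and raises it by 2.5 kcal/mol in SMD.

Toluene raises the barrier by 0.7 kcal/mol in the conductor-like model and raises it by 1.7 kcal/mol in SMD.

Acetonitrile leaves the barrier 0.6 kcal/mol above where toluene leaves it, both in the conductor-like model.

The charges are IAO charges.

The labelled atoms are C5, C8, C9 and N6 as drawn: C5-C8 breaks, C5-C9 rises to a double bond, N6-C8 rises to a double bond, and C9-N6 drops to a single bond.

Signs aside, the labelled atoms bear 0.12 e more charge at the transition state than at the reactant end of the path.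

Of every 100 steps computed alike whose labelled atoms bear over 0.10 e more charge, signs aside, at the transition state, acetonitrile in the conductor-like model lowers the barrier in 64, leaves it about the same in 21 and raises it in 15: this step is one of the 15 with the higher barrier; in SMD acetonitrile raises this step's barrier.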